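Two bonds have to be made in `CS(=O)(=O)/[CH:6]=[CH:2]/[CH:8]=[CH2:9].FC[CH:1]=[O:5]>>CS(=O)(=O)[C@H:6]1[CH:2]=[CH:8][CH2:9][C@@H:1](CF)[O:5]1`: C9-C1 and C6-O5. C1-O5 drops to a single bond. C9-C8 drops to a single bond, C2-C6 drops to a single bond, and C8-C2 rises to a double bond. Neither reactant holds a ring, whereas the product is a six-membered ring of O5, C6, C2, C8, C9 and C1. The methylsulfonyl group stays on C6 and the fluoromethyl group stays on C1. As drawn, from left to right, this step is a hetero-Diels-Alder reaction of a diene with a heterodienophile.

At the saddle point the reacting atoms form a ring of six atoms, and the transition state is endo. That saddle point and the minima on both sides were optimised at B3LYP-D3(BJ)/def2-SVP, and every other level here is a single point on those geometries. How high is the barrier at each level, what is the reaction energy, and how far does each barrier lie from the one at the geometry's own level?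

The setting, unless another is named: electronic energy, B3LYP-D3(BJ)/def2-SVP, the gas phase, with a barrier measured from the separated molecules. For the ascent to the saddle point, the calculation returns a barrier of 15.3 kcal/mol at B3LYP-D3(BJ)/def2-SVP in the gas phase, in electronic energy, above the separated molecules. Across the whole step, from the two reactants to `CS(=O)(=O)[C@H]1C=CC[C@@H](CF)O1`, it returns a -34.9 kcal/mol reaction energy at B3LYP-D3(BJ)/def2-SVP in the gas phase, in electronic energy, between the separate, relaxed molecules of the two sides.

The basis set is the first thing to change, with the functional kept. For the saddle point, the single point at B3LYP-D3(BJ)/6-31G(d) yields a barrier of 15.2 kcal/mol at B3LYP-D3(BJ)/6-31G(d)//B3LYP-D3(BJ)/def2-SVP in the gas phase, in electronic energy, above the separated molecules. For the whole step it yields a -32.4 kcal/mol reaction energy at B3LYP-D3(BJ)/6-31G(d)//B3LYP-D3(BJ)/def2-SVP in the gas phase, in electronic energy, between the separate, relaxed molecules of the two sides. In electronic energy in the gas phase, the change from B3LYP-D3(BJ)/def2-SVP to B3LYP-D3(BJ)/6-31G(d)//B3LYP-D3(BJ)/def2-SVP moves the barrier, counted from the separated molecules, by 0.1 kcal/mol: the two values count as about the same.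

Another functional comes next: what does PBE0-D3(BJ)/def2-TZVP make of the same saddle point? The single-point energies yield a barrier of 18.0 kcal/mol at PBE0-D3(BJ)/def2-TZVP//B3LYP-D3(BJ)/def2-SVP in the gas phase, in electronic energy, above the separated molecules. The whole step carries a -32.4 kcal/mol reaction energy at PBE0-D3(BJ)/def2-TZVP//B3LYP-D3(BJ)/def2-SVP in the gas phase, in electronic energy, between the separate, relaxed molecules of the two sides. In electronic energy in the gas phase, the change from B3LYP-D3(BJ)/def2-SVP to PBE0-D3(BJ)/def2-TZVP//B3LYP-D3(BJ)/def2-SVP raises the barrier, counted from the separated molecules, by 2.7 kcal/mol.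

The same questions return at M06-2X/def2-TZVP. Here the saddle point carries a barrier of 22.4 kcal/mol at M06-2X/def2-TZVP//B3LYP-D3(BJ)/def2-SVP in the gas phase, in electronic energy, above the separated molecules. The whole step comes out with a -31.0 kcal/mol reaction energy at M06-2X/def2-TZVP//B3LYP-D3(BJ)/def2-SVP in the gas phase, in electronic energy, between the separate, relaxed molecules of the two sides. In electronic energy in the gas phase, the change from B3LYP-D3(BJ)/def2-SVP to M06-2X/def2-TZVP//B3LYP-D3(BJ)/def2-SVP raises the barrier, counted from the separated molecules, by 7.1 kcal/mol.

The remaining level is ωB97X-D/def2-SVP. Its single point places on the saddle a barrier of 19.4 kcal/mol at ωB97X-D/def2-SVP//B3LYP-D3(BJ)/def2-SVP in the gas phase, in electronic energy, above the separated molecules. For the whole step there is a -38.7 kcal/mol reaction energy at ωB97X-D/def2-SVP//B3LYP-D3(BJ)/def2-SVP in the gas phase, in electronic energy, between the separate, relaxed molecules of the two sides. In electronic energy in the gas phase, the change from B3LYP-D3(BJ)/def2-SVP to ωB97X-D/def2-SVP//B3LYP-D3(BJ)/def2-SVP raises the barrier, counted from the separated molecules, by 4.1 kcal/mol.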